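Ketene pair, notes to self. Groups on the reacting atoms come first, straight from the drawing: `CC[C:2](C)=[C:9]=O.BrC=[C:1]=[O:8]>>CC[C@@:2]1(C)[C:9](=O)[O:8]/[C:1]1=C\Br`. C2 carries a methyl and an ethyl group and is double-bonded to C9, and C9 carries a terminal oxygen. C1 is double-bonded to O8 and also to a carbon that holds bromine and one hydrogen. The step drawn here, read from left to right, is a [2+2] cycloaddition of two ketenes to a 4-alkylidene beta-lactone (the diketene type). C2-C1 forms and C9-O8 forms. C2-C9 drops to a single bond, and C1-O8 drops to a single bond. The drawn product holds a four-membered ring. C9 keeps its terminal oxygen, and C1 keeps its double bond to the bromine-bearing carbon.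

How high is the saddle point of this step? High above what? How much does the answer move when the starting point or the method changes? And where does the path end?

One convention for everything below: the level is ωB97M-V/def2-TZVP//B3LYP-D3(BJ)/def2-SVP in the gas phase and the energies are given in electronic energy, unless something else is named; a barrier is counted from the separated molecules. For this step the calculation finds a 10.2 kcal/mol barrier in electronic energy above the separated molecules at ωB97M-V/def2-TZVP//B3LYP-D3(BJ)/def2-SVP in the gas phase.

There is a second place to count from. The same saddle point then carries a 14.0 kcal/mol barrier in electronic energy above the complex of the two partners at ωB97M-V/def2-TZVP//B3LYP-D3(BJ)/def2-SVP in the gas phase. That makes two numbers for one saddle point, both correct, so I note which zero goes with which. How far apart do the two starting points lie? Counted from the complex of the two partners the barrier in electronic energy at B3LYP-D3(BJ)/def2-SVP in the gas phase is 5.1 kcal/mol higher than counted from the separated molecules. One caution: in a basis of this size each partner borrows the other's basis functions once the two are close, which lowers the complex and the transition state by a few kcal/mol against the separated molecules (basis-set superposition).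

Now keep the geometries and swap only the method behind the energy. On the geometries optimised at B3LYP-D3(BJ)/def2-SVP, the saddle point's and those of the minima on both sides, the barrier in electronic energy above the separated molecules in the gas phase comes to 9.8 kcal/mol at B3LYP-D3(BJ)/def2-SVP, 11.0 kcal/mol at M06-2X/def2-TZVP, 6.3 kcal/mol at PBE0-D3(BJ)/def2-SVP, 10.3 kcal/mol at ωB97X-D/def2-SVP and 10.2 kcal/mol at ωB97M-V/def2-TZVP. Each of these can also be read as a shift against the method that produced the geometries. Going through them one by one, in electronic energy in the gas phase, the change from B3LYP-D3(BJ)/def2-SVP to M06-2X/def2-TZVP//B3LYP-D3(BJ)/def2-SVP raises the barrier, counted from the separated molecules, by 1.2 kcal/mol. Next, in electronic energy in the gas phase, the change from B3LYP-D3(BJ)/def2-SVP to PBE0-D3(BJ)/def2-SVP//B3LYP-D3(BJ)/def2-SVP lowers the barrier, counted from the separated molecules, by 3.5 kcal/mol. Then, in electronic energy in the gas phase, the change from B3LYP-D3(BJ)/def2-SVP to ωB97X-D/def2-SVP//B3LYP-D3(BJ)/def2-SVP moves the barrier, counted from the separated molecules, by 0.5 kcal/mol, which counts as about the same.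

Where does the step lead? The path ends at the ring product, and its two ends give the last numbers to note. The calculation arrives at a reaction energy of -34.0 kcal/mol in electronic energy between the minima at the two ends of the path at ωB97M-V/def2-TZVP//B3LYP-D3(BJ)/def2-SVP in the gas phase. Beside it goes a reaction energy of -31.5 kcal/mol in electronic energy between the minima at the two ends of the path at B3LYP-D3(BJ)/def2-SVP in the gas phase.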